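`[H]/N=[C-:8]/[N+:4](=[N:2]\C)[C:5](/C)=N/[H]`

C8-C5 has to form and C5-N4 has to break in `[H]/N=[C-:8]/[N+:4](=[N:2]\C)[C:5](/C)=N/[H]>>[H]/N=[C:8](\[C:5](C)=N\[H])/[N:4]=[N:2]\C`. In this step, as in every member of its class, a carbon-carbon bond forms and a carbon-nitrogen bond breaks; the members are steps that start from one molecule, all from a public data set and recomputed here. For the class it counts which bonds change and which of them share an atom, nothing else in the molecule; no member has more than 10 non-hydrogen atoms. The reactant is an open-chain molecule with two formal charges on adjacent atoms: a negative one on C8 and a positive one on N4. C8 bears a double bond to an imine nitrogen that carries a hydrogen, and its one other bond goes to N4. N4 has three neighbours, C8, C5 and N2, and its bond to N2 is drawn double. N2 carries a methyl group. C5 carries a methyl group and a double bond to a second imine nitrogen, which also has a hydrogen, and its remaining bond is the one to N4, the bond that is lost. In the step, C5 passes with its methyl group and imine nitrogen from N4 to the neighbouring C8, an atom to which it was not bonded. The product has no formal charges: the new C8-C5 bond joins two imine carbons directly, C8 now bears C5 and N4 beside its imine nitrogen, and N4 now has C8 and N2 as its neighbours, in an azo unit. On geometries from B3LYP-D3(BJ)/def2-SVP throughout: electronic energies in the gas phase, with barriers from the minimum at the reactant end of the path. -0.1 kcal/mol: by so much this step's barrier moves from B3LYP/def2-SVP, 30.0 kcal/mol, to B3LYP-D3(BJ)/def2-SVP, 29.9 kcal/mol. Of its class 155 steps are computed alike: for them that move has a median of +0.3 kcal/mol, and eight of ten lie between -0.3 kcal/mol and +0.8 kcal/mol: this step lies inside that span. A small median move, +0.3 kcal/mol: the allowance is what to mind; what carries over to a next step computed alike is the barrier at B3LYP/def2-SVP plus the class's median, with an allowance of 0.6 kcal/mol, as an estimate of the barrier at B3LYP-D3(BJ)/def2-SVP: in the class itself that held for eight of ten or more of the steps. If nothing is added, this step's barrier at B3LYP/def2-SVP is 0.1 kcal/mol off the one at B3LYP-D3(BJ)/def2-SVP; once the median is added the distance is 0.4 kcal/mol (the sum: 30.3 kcal/mol): within the allowance; here the barrier at B3LYP/def2-SVP taken as it is lies nearer than the sum. This step belongs to the 155 steps counted.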